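Student: What happens along the path when nitrous oxide adds across the triple bond of this alkyne?

Tutor: Let us start with the drawing and read it group by group. `[N-:1]=[N+:5]=[O:8].C[C:3]#[C:4]c1ccoc1>>C[c:3]1[n:1][n:5][o:8][c:4]1-c1ccoc1` On the left stand two molecules. One is `[N-:1]=[N+:5]=[O:8]`, a chain of three atoms: N1 at one end with a formal negative charge, N5 in the middle with a formal positive charge, and O8 at the other end. The other is `C[C:3]#[C:4]c1ccoc1`, in which C3 and C4 are joined by a triple bond. C3 carries a methyl group. C4 carries a furan ring, attached through one of its carbons. On the right stands `C[c:3]1[n:1][n:5][o:8][c:4]1-c1ccoc1`, where a new ring closes through C3, N1, N5, O8 and C4. The methyl group stays on C3, now bonded to N1, and the furan ring stays on C4, now bonded to O8. Two bonds form: O8-C4 and N1-C3. Keep an eye on three more bonds as well. C4-C3 is drawn triple on the left, and O8-N5 and N5-N1 are drawn double there; on the right all three lie inside the new ring.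

As drawn, from left to right, this step is a 1,3-dipolar cycloaddition of nitrous oxide to an alkyne.

From the drawing alone, two matters stay open: where on the path the transition state lies, and how high it stands. To follow the path we need two conventions. The setting, unless another is named: electronic energy, B3LYP-D3(BJ)/def2-SVP, the gas phase, with a barrier measured from the complex of the two partners. Bond orders are Wiberg bond orders in the IAO basis.

Now watch the pair O8 and C4 and the pair N1 and C3. In the calculation, the point at 23% of the stretch of the path in which the bonds change has an electronic energy at B3LYP-D3(BJ)/def2-SVP in the gas phase of 28.0 kcal/mol above the complex of the two partners, with 2.27 Å for O8-C4 (bond order 0.18), 2.10 Å for N1-C3 (0.28).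

Where does the transition state lie? The transition state is reached at 31% of the stretch of the path in which the bonds change.

Is that transition state early or late? Early or late is judged here by the bond orders: on average the two forming bonds have come 26% of their way at the transition state (early under 40%, late over 60%), which makes it early; the place on the way, in per cent of the stretch, is a second measure.

How high does it stand? The calculation gives a 28.7 kcal/mol barrier above the complex of the two partners, in electronic energy at B3LYP-D3(BJ)/def2-SVP in the gas phase. Beside that stands a 32.7 kcal/mol barrier above the complex of the two partners, in electronic energy at ωB97M-V/def2-TZVP//B3LYP-D3(BJ)/def2-SVP in the gas phase.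

Along the path the bonds change in one stage.

Back to O8-C4 and N1-C3, the two bonds that form. On the computed path, the point at 73% of the stretch of the path in which the bonds change has an electronic energy at B3LYP-D3(BJ)/def2-SVP in the gas phase of 1.3 kcal/mol below the complex of the two partners, with 1.78 Å for O8-C4 (bond order 0.75), 1.50 Å for N1-C3 (1.03).

At 73% of that stretch the path is not yet at its end: the energy there lies 38.6 kcal/mol above the minimum at the product end of the path. The step as a whole has a reaction energy that comes to -39.9 kcal/mol between the minima at the two ends of the path, in electronic energy at B3LYP-D3(BJ)/def2-SVP in the gas phase.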